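`[H]/[N:8]=[CH:1]\NC.C[C:9]1([NH2:7])C[CH2:2]1`

Six atoms form the ring I must follow: C9, C2, C1, N8, H7 and N7. The reaction as drawn is `[H]/[N:8]=[CH:1]\NC.C[C:9]1([NH2:7])C[CH2:2]1>>[H]/[N:7]=[C:9](\C)C[CH2:2][CH:1](NC)[NH2:8]`.

I read the left side. One partner has a three-membered carbon ring. One ring carbon carries a methyl group and an amino group. That carbon is C9, its nitrogen is N7, and H7 is one of the hydrogens on N7. C2 is a ring methylene bonded to C9. The other partner has a carbon-nitrogen double bond, C1-N8. C1 carries a methylamino group, and N8 carries one hydrogen.

Now the right side. The three-membered ring is gone. C9-C2 breaks. C2-C1 forms, and this new bond joins the two partners. N7-H7 breaks. H7-N8 forms, so N8 ends up with two hydrogens. C9-N7 rises to a double bond. C1-N8 drops to a single bond. That makes two bonds formed and two broken.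

Two questions stay open. Where along the path does the transition state lie? Do the bonds change together or one after the other? I also want the height of the climb.

I fix my terms now. Energies are given in electronic energy at B3LYP-D3(BJ)/def2-SVP in the gas phase, unless something else is named, and a barrier is counted from the complex of the two partners. Also, by bond order is meant the Wiberg bond order in the IAO basis.

I walk the path from the reactant end. My eyes go to C9-C2 and C2-C1 on the carbon side of the ring, and to H7 between N7 and N8 on the other side. At 25% of the stretch of the path in which the bonds change the electronic energy at B3LYP-D3(BJ)/def2-SVP in the gas phase is 39.8 kcal/mol above the complex of the two partners, with C2-C1 at 2.76 Å (bond order 0.05), H7-N8 at 1.71 Å (0.14), C9-C2 at 2.09 Å (0.55), N7-H7 at 1.04 Å (0.77).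

Next I look for the top of the path. The transition state lies at 44% of the stretch of the path in which the bonds change. Judged by how far the bond changes have come, the transition state is central. I commit to that place. The climb to it comes out as a barrier of 47.9 kcal/mol in electronic energy above the complex of the two partners at B3LYP-D3(BJ)/def2-SVP in the gas phase. Beside it stands a barrier of 55.9 kcal/mol in electronic energy above the complex of the two partners at ωB97M-V/def2-TZVP//B3LYP-D3(BJ)/def2-SVP in the gas phase.

Now the sequence. I take the two carbon-carbon bonds, C9-C2 and C2-C1. Along the path C9-C2 changes before C2-C1. C9-C2 is half changed at 30% of the stretch of the path in which the bonds change, and C2-C1 is half changed at 55% of that stretch.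

What about those two bonds at the saddle point? At the transition state, C2-C1 is less advanced than C9-C2. And H7 between its two nitrogens? Along the path N7-H7 and H7-N8 change together, and N7-H7 and H7-N8 are about equally far along at the transition state. How many stages does the path hold? The path has a single stage.

Past the top, I check the same four bonds again. At 75% of the stretch of the path in which the bonds change the electronic energy at B3LYP-D3(BJ)/def2-SVP in the gas phase is 22.3 kcal/mol above the complex of the two partners, with C2-C1 at 2.14 Å (bond order 0.69), H7-N8 at 1.03 Å (0.81), C9-C2 at 2.40 Å (0.02), N7-H7 at 1.78 Å (0.11). At 75% of that stretch the path is not yet at its end: the energy there lies 35.6 kcal/mol above the minimum at the product end of the path. The step as a whole has a reaction energy in electronic energy between the minima at the two ends of the path at B3LYP-D3(BJ)/def2-SVP in the gas phase that comes to -13.3 kcal/mol.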